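In `COC[C:8]#[N+:1][S-:3].COC(=O)[C:2]#[C:9]C(F)(F)F>>COC[c:8]1[n:1][s:3][c:2](C(=O)OC)[c:9]1C(F)(F)F`, two bonds have to be made, C8-C9 and S3-C2, and the other two changes are at C8-N1 and C9-C2, each a triple bond on the left and a ring bond on the right. As drawn, from left to right, this step is a 1,3-dipolar cycloaddition of a nitrile sulfide to an alkyne. The nitrile sulfide `COC[C:8]#[N+:1][S-:3]` offers a chain of three reacting atoms: C8, N1 and S3. C8 is the carbon end, triple-bonded to N1, and it carries a methoxymethyl group. N1 bears the formal positive charge. S3 is the terminal atom, bonded to N1 alone, and it bears the formal negative charge. The alkyne `COC(=O)[C:2]#[C:9]C(F)(F)F` has C2 and C9 joined by a triple bond, and its two ends differ. C2 carries a methyl ester group, attached through the carbonyl carbon, and C9 carries a trifluoromethyl group. Neither alkyne carbon bears a hydrogen. Two pairings of these ends can be drawn, and the reaction as drawn takes one of them: the sulfur end of the nitrile sulfide joins the ester-bearing carbon, and its carbon end joins the carbon with the trifluoromethyl group. The product `COC[c:8]1[n:1][s:3][c:2](C(=O)OC)[c:9]1C(F)(F)F` has a new five-membered ring of C8, N1, S3, C2 and C9, closed by the two new bonds, and the formal charges of the nitrile sulfide are gone from the drawing. In this ring S3 bears N1 and C2, C8 bears the methoxymethyl group, and the ester and trifluoromethyl groups stand on the neighbouring atoms C2 and C9. Geometries from B3LYP-D3(BJ)/def2-SVP; on them electronic energies in the gas phase, barriers from the complex of the two partners. The barriers here count from the complex to which the two molecules first bind: at B3LYP-D3(BJ)/def2-SVP it lies 9.6 kcal/mol below them, and from them the barrier would read -1.7 kcal/mol, a negative number. One caution: in a basis of this size each partner borrows the other's basis functions once the two are close, which lowers the complex and the transition state by a few kcal/mol against the separated molecules (basis-set superposition). 7.9 kcal/mol at B3LYP-D3(BJ)/def2-SVP, 8.1 kcal/mol at B3LYP-D3(BJ)/def2-TZVP: this step's barrier moves by +0.2 kcal/mol between the two. That move has a median of +0.5 kcal/mol in its class (363 steps computed alike) and runs from -0.4 kcal/mol to +1.0 kcal/mol in eight of ten: this step lies inside that span. Between B3LYP-D3(BJ)/def2-SVP and B3LYP-D3(BJ)/def2-TZVP the class's median move is small, +0.5 kcal/mol: on a next step of this class computed alike it is the allowance that counts: 0.9 kcal/mol around the barrier at B3LYP-D3(BJ)/def2-SVP with the median added, as in eight of ten or more of these steps. For this step too the sum came within the allowance: 8.4 kcal/mol, 0.3 kcal/mol from its barrier at B3LYP-D3(BJ)/def2-TZVP; taken as it is, the barrier at B3LYP-D3(BJ)/def2-SVP misses that at B3LYP-D3(BJ)/def2-TZVP by 0.2 kcal/mol; this step is itself among the 363 steps counted.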